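What does the step `C[N+:7](C)(C)[N-:3][C:2](=[O:9])[c:8]1cccc([N+](=O)[O-])c1>>C[N:7](C)C.O=[N+]([O-])c1ccc[c:8]([N:3]=[C:2]=[O:9])c1` do to its bonds, how high is its barrier, and what does its transition state look like?

On seeing the structures, the forecaster mistakenly thought that the negative nitrogen N3 would already hold the electrons for the new bond to the ring; these come from the C8-C2 bond, while a lone pair on N3 forms the new π bond to C2. As drawn, from left to right, this step is a Curtius-type rearrangement of an N-acyl aminimide, the carbon group passing from the acyl carbon to nitrogen as the tertiary amine leaves.

As drawn, the reactant `C[N+:7](C)(C)[N-:3][C:2](=[O:9])[c:8]1cccc([N+](=O)[O-])c1` has a formal negative charge on N3 and a formal positive charge on N7, which carries three methyl groups. N3 is bonded to N7 and to the carbonyl carbon C2, which holds O9 and the ring carbon C8. A nitro group stands meta to C8 on the ring. The products are trimethylamine `C[N:7](C)C` and the isocyanate `[O:9]=[C:2]=[N:3][c:8]1cccc([N+](=O)[O-])c1`. Reading the two sides against each other, C8-N3 forms, C8-C2 breaks and N3-N7 breaks, while C2-N3 rises to a double bond.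

The forecaster reasoned that these changes would be coupled in a single transition state. It thought that the ring would bridge C2 and N3 at that point. It expected the aryl group to move with its bonding electrons toward N3, and it judged that the ring would act as the nucleophile. The forecaster argued that the meta nitro group should retard the migration somewhat, since its position would give no direct conjugation with N3. The forecaster reasoned that the amine should leave with neutralisation of the charges and that the isocyanate should be very stable and bring an entropic gain, and it judged the barrier by weighing these points against the nitro group. The forecaster expected a stretched C8-C2 bond and a partly formed C8-N3 contact of greater length at the transition state. It expected that point to be neither clearly early nor clearly late along the path but central.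

The energy of the step comes next. The level is ωB97M-V/def2-TZVP//B3LYP-D3(BJ)/def2-SVP in the gas phase and the energies are given in free energy (harmonic, 1 M), unless something else is named; a barrier is counted from the reactant at its lowest located minimum. The calculation gives a 35.5 kcal/mol barrier in free energy (harmonic, 1 M) above the reactant at its lowest located minimum at ωB97M-V/def2-TZVP//B3LYP-D3(BJ)/def2-SVP in the gas phase. The blind forecast of 28.0 kcal/mol for the barrier in free energy (harmonic, 1 M) above the reactant at its lowest located minimum at ωB97M-V/def2-TZVP//B3LYP-D3(BJ)/def2-SVP in the gas phase was 7.5 kcal/mol too low. For the whole step there is a reaction energy in free energy (harmonic, 1 M) between the separate, relaxed molecules of the two sides at ωB97M-V/def2-TZVP//B3LYP-D3(BJ)/def2-SVP in the gas phase that comes to -26.9 kcal/mol.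

Now the geometry of the migration. The breaking carbon-carbon bond starts as C8-C2 measuring 1.51 Å at the reactant end of the path, and the path takes it to C8-C2 measuring 1.67 Å at the transition state. The forecast of 1.85 Å for C8-C2 was 0.18 Å too long. The new bond to nitrogen appears as C8-N3 measuring 1.39 Å at the product end of the path, and on the way there the path passes through C8-N3 measuring 1.87 Å at the transition state. The forecast of 2.10 Å for C8-N3 was 0.23 Å too long. The bond to the leaving amine runs from N3-N7 measuring 1.45 Å at the reactant end of the path to N3-N7 measuring 2.17 Å at the transition state.

The electronic side of the transition state remains. By bond order is meant the Wiberg bond order in the IAO basis, by charge the IAO charge, at B3LYP-D3(BJ)/def2-SVP. The optimised structure has C8-N3 with a bond order of 0.40 at the transition state, C8-C2 with a bond order of 0.58 and N3-N7 with a bond order of 0.27. Around C2 stand C2-N3 with a bond order of 1.64 and C2-O9 with a bond order of 1.68. For N3 the path runs from a charge of -0.47 e on N3 at the reactant end of the path to a charge of -0.32 e on N3 at the transition state. For N7 it runs from a charge of 0.17 e on N7 at the reactant end of the path to a charge of -0.11 e on N7 at the transition state.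

How does the sequence of events look? Along the path the bonds change in one stage. Along the path N3-N7 changes before C8-N3, and along the path N3-N7 changes before C8-C2. How far has each bond come at the saddle point? N3-N7 has made 73% of its change in bond order at the transition state. C8-N3 has made 36% of its change in bond order, and C8-C2 has made 40% of its change in bond order. The step has a synchronicity of 0.77 at the transition state. On average the three forming and breaking bonds stand at 50% of their change in bond order at the transition state. The blind forecast that the transition state would be central holds: this is a central transition state.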